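Look at what you are given: `C/[N+:1]([CH2-:9])=[CH:5]\[c:8]1ccc([N+](=O)[O-])cc1` and `C[C:4]#[CH:7]`. Start with the molecule that holds nitrogen. N1 carries a methyl group and a formal plus charge, and it stands between two carbons. C9 is a bare methylene end with a formal minus charge. C5 is drawn with a double bond to N1, and it bears one hydrogen and a para-nitrophenyl ring, attached through C8. Now the partner. C4 and C7 share a triple bond, C4 carries a methyl group, and C7 carries one hydrogen.

What can these two molecules do? Each end of the nitrogen molecule can bond to a carbon of the triple bond, and you can pair those ends in two ways. In each case two new carbon-carbon bonds form, and each drawn product holds a five-membered ring with nitrogen in it. On the substituted carbon at substituted carbon path, C5-C4 and C9-C7 form: `C/[N+:1]([CH2-:9])=[CH:5]\[c:8]1ccc([N+](=O)[O-])cc1.C[C:4]#[CH:7]>>C[N:1]1[CH2:9][CH:7]=[C:4](C)[C@H:5]1[c:8]1ccc([N+](=O)[O-])cc1`. On the substituted carbon at unsubstituted carbon path, C5-C7 and C9-C4 form: `C/[N+:1]([CH2-:9])=[CH:5]\c1ccc([N+](=O)[O-])cc1.C[C:4]#[CH:7]>>C[N:1]1[CH2:9][C:4](C)=[CH:7][C@H:5]1c1ccc([N+](=O)[O-])cc1`.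

What would a forecaster make of the drawings alone? The forecaster reasoned that joining C5 to C4 would bring the two substituted ends together in one new bond. The forecaster reasoned that the alternative pairing would spread the substituents apart in the new ring. The forecaster argued that the nitrophenyl group would draw density away from C5 and leave the largest lobe of the filled orbital on C9. The forecaster thought that the methyl group would leave the larger lobe of the empty orbital on C4, and that matching the large lobes would pair C9 with C4. The forecaster expected that the substituted carbon at unsubstituted carbon path would have the lower barrier.

The setting, unless another is named: electronic energy, ωB97M-V/def2-TZVP//B3LYP-D3(BJ)/def2-SVP, the gas phase, with a barrier measured from the separated molecules. Turning to the two barriers, the blind forecast that the substituted carbon at unsubstituted carbon path would have the lower barrier does not hold: the barrier in electronic energy above the separated molecules at ωB97M-V/def2-TZVP//B3LYP-D3(BJ)/def2-SVP in the gas phase on the substituted carbon at substituted carbon path, 2.0 kcal/mol, and that on the substituted carbon at unsubstituted carbon path, 2.7 kcal/mol, are about the same.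

How far apart are they? The barrier in electronic energy above the separated molecules at ωB97M-V/def2-TZVP//B3LYP-D3(BJ)/def2-SVP in the gas phase of the substituted carbon at unsubstituted carbon path and that of the substituted carbon at substituted carbon path lie 0.7 kcal/mol apart, which counts as about the same. And can you name a winner from that gap? The substituted carbon at substituted carbon path and the substituted carbon at unsubstituted carbon path lie too close to name a winner.

What do the two transition states look like, then? The charges are IAO charges and the bond orders are of Wiberg's kind, in the IAO basis, at B3LYP-D3(BJ)/def2-SVP. Begin with their place along the path: the transition state is early in both paths. The two paths are about the same in the mean share of their change in bond order that the two forming bonds have made and the charge on C5, all at the transition state.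

Now spend your attention on what differs. Take the balance between the two new bonds: the synchronicity at the transition state of the substituted carbon at substituted carbon path, 0.78, is smaller than that at the transition state of the substituted carbon at unsubstituted carbon path, 0.92. For the pair on the second route, at the transition state of the substituted carbon at unsubstituted carbon path, C9-C4 and C5-C7 are about equally far along.

Where does the charge sit? At the methylene end, the charge on C9 at the transition state of the substituted carbon at unsubstituted carbon path, -0.25 e, is more negative than that at the transition state of the substituted carbon at substituted carbon path, -0.22 e. Next, look at the two carbons of the former triple bond, the one with the hydrogen and the one with the methyl group. The substituted carbon at substituted carbon path shows C7 with a charge of -0.26 e at the transition state of the substituted carbon at substituted carbon path and C4 with a charge of -0.04 e. Its rival shows C7 with a charge of -0.26 e at the transition state of the substituted carbon at unsubstituted carbon path and C4 with a charge of -0.05 e.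

What about the far end of each path, the two ring products? The reaction energy in electronic energy between the separate, relaxed molecules of the two sides at ωB97M-V/def2-TZVP//B3LYP-D3(BJ)/def2-SVP in the gas phase on the substituted carbon at substituted carbon path, -86.5 kcal/mol, and that on the substituted carbon at unsubstituted carbon path, -85.9 kcal/mol, are about the same.

One question remains for you: what do the two barriers look like at the level used for the geometries? The barrier in electronic energy above the separated molecules at B3LYP-D3(BJ)/def2-SVP in the gas phase on the substituted carbon at substituted carbon path, -0.4 kcal/mol, is lower than that on the substituted carbon at unsubstituted carbon path, 1.4 kcal/mol.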